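`CC[N:9]=[N+:6]=[N-:5].FC(F)(F)C[C:3]#[CH:1]>>CC[n:9]1[n:6][n:5][cH:1][c:3]1CC(F)(F)F`

`C=C[N:9]=[N+:6]=[N-:5].FC(F)(F)C[C:3]#[CH:1]>>C=C[n:9]1[n:6][n:5][cH:1][c:3]1CC(F)(F)F`

Each of the two reactions drawn here, read from left to right, is a 1,3-dipolar cycloaddition of an azide to an alkyne.

Both reactions use the same alkyne, a terminal one: C1 carries a hydrogen, and C3 carries a methylene group that bears a trifluoromethyl group. Both also use an organic azide, a chain of three nitrogen atoms in which N9 bears the substituent, N6 in the middle has a positive formal charge and N5 at the end has a negative formal charge. In each reaction two new bonds form, N9-C3 and N5-C1, and none of the drawn bonds breaks. C3-C1, drawn as a triple bond in the alkyne, is a ring bond in the product. The one group that is changed is the substituent on N9: an ethyl group in the ethyl member, a vinyl group in the vinyl member. This group sits directly on N9, an atom that gains a bond, and its own carbon-carbon bonds take no part in the change as drawn. Each product is a triazole, a five-membered ring that runs N9, N6, N5, C1, C3 and back to N9. In it, N9 bears the ethyl or vinyl group, C3 bears the methylene group with the trifluoromethyl group, and C1 bears the hydrogen.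

At 1.0 kcal/mol or less a gap counts as too close to call; no structure is optimised anew for either level: the geometries are those of B3LYP-D3(BJ)/def2-SVP; both members' barriers are counted from the separated molecules; the numbers compared are electronic energies in the gas phase. The ethyl member's barrier stands at 21.4 kcal/mol and the vinyl member's at 22.7 kcal/mol at M06-2X/def2-TZVP; the ethyl member's is the lower by 1.3 kcal/mol. The barriers at ωB97M-V/def2-TZVP are 18.9 kcal/mol for the ethyl member and 20.2 kcal/mol for the vinyl member; the gap is 1.3 kcal/mol, and the lower barrier is the ethyl member's. Going from M06-2X/def2-TZVP to ωB97M-V/def2-TZVP, the barrier of the ethyl member moves by -2.5 kcal/mol, that of the vinyl member by -2.5 kcal/mol: taken as the vinyl member's barrier less the ethyl member's, the gap is +1.3 kcal/mol before the change and after, the same to the tenth. For the 697 pairs counted in this class, which 504 reactions make up, the median size of a barrier's move is 2.6 kcal/mol, that of a gap's move 0.1 kcal/mol; 0.3 kcal/mol or less is the move of eight gaps in ten; 364 of the pairs have a gap that is called at M06-2X/def2-TZVP: at ωB97M-V/def2-TZVP the order is kept in 344 of these, turned round in none and too close to call in 20; this pair is among those counted. With a further pair of the class in view, the gap at ωB97M-V/def2-TZVP is usually found within 0.3 kcal/mol of the gap at M06-2X/def2-TZVP; the barriers themselves move at least twice as far: 2.6 kcal/mol in the median against 0.1 kcal/mol; the 0.3 kcal/mol comes from the spread of the gaps' moves and says nothing of the error of either level. With 0.0 kcal/mol, the move of this pair's gap lies within the allowance of 0.3 kcal/mol; the order of the two holds, with the ethyl member the lower at M06-2X/def2-TZVP as at ωB97M-V/def2-TZVP.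

How often such an estimate holds was counted on some computed cases of the class; for further cases it may hold less often.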